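In `[CH:8]#[N+:1][CH2-:6]` the nitrogen N1 carries a formal positive charge and sits between two carbon ends: C8, drawn with a triple bond to N1 and one hydrogen, and C6, a methylene carbon with a formal negative charge. In `C[C:7](C)=[CH:4]C#N` the double bond joins C7, which bears two methyl groups, to C4, which bears a cyano group and one hydrogen. In the product `C[C:7]1(C)[CH2:6][N:1]=[CH:8][C@@H:4]1C#N` two new bonds appear. C8-C4 forms and C6-C7 forms. C4-C7 drops to a single bond, and N1-C8 drops from a triple to a double bond. The drawn product is a five-membered ring with a carbon-nitrogen double bond, a carbon that carries both methyl groups, and a stereocentre at the cyano-bearing carbon.

From the structures alone, the forecaster pictured both new bonds closing in one step. The forecaster reasoned that the charged three-atom partner is very reactive and that its methylene end would attack the alkene carbon remote from the cyano group. The cyano group was expected to keep the barrier small. The two methyl groups were expected to push it up again by hampering the approach. For the reaction energy the forecaster argued that two new carbon-carbon single bonds in place of two pi bonds should release a great deal of energy, and it thought that the new quaternary carbon would take some of that away.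

A convention comes next: unless something else is named, an energy here is an electronic energy at ωB97M-V/def2-TZVP on geometries from B3LYP-D3(BJ)/def2-SVP in the gas phase, and a barrier is counted from the separated molecules. For this saddle point the calculation yields a barrier in electronic energy above the separated molecules at ωB97M-V/def2-TZVP//B3LYP-D3(BJ)/def2-SVP in the gas phase that comes to 8.7 kcal/mol. The blind forecast of 10.0 kcal/mol for the barrier in electronic energy above the separated molecules at ωB97M-V/def2-TZVP//B3LYP-D3(BJ)/def2-SVP in the gas phase came out 1.3 kcal/mol too high, which counts as a hit. The two sides of the equation are separated by a reaction energy in electronic energy between the separate, relaxed molecules of the two sides at ωB97M-V/def2-TZVP//B3LYP-D3(BJ)/def2-SVP in the gas phase that comes to -69.9 kcal/mol. On that quantity, the blind forecast of -58.0 kcal/mol for the reaction energy in electronic energy between the separate, relaxed molecules of the two sides at ωB97M-V/def2-TZVP//B3LYP-D3(BJ)/def2-SVP in the gas phase came out 11.9 kcal/mol too high.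

The same saddle point can also be referred to the complex that the two molecules form on meeting, and that gives a barrier in electronic energy above the complex of the two partners at ωB97M-V/def2-TZVP//B3LYP-D3(BJ)/def2-SVP in the gas phase that comes to 14.6 kcal/mol. At the level of the geometries, counted from the complex of the two partners the barrier in electronic energy at B3LYP-D3(BJ)/def2-SVP in the gas phase is 6.9 kcal/mol higher than counted from the separated molecules. One caution: in a basis of this size each partner borrows the other's basis functions once the two are close, which lowers the complex and the transition state by a few kcal/mol against the separated molecules (basis-set superposition).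

With the geometries kept fixed, the method can be exchanged: the barrier in electronic energy above the separated molecules in the gas phase, always with the saddle point and the minima on both sides as optimised at B3LYP-D3(BJ)/def2-SVP, comes to 6.0 kcal/mol at B3LYP-D3(BJ)/def2-SVP, 12.2 kcal/mol at B3LYP/6-31G(d), 8.6 kcal/mol at ωB97X-D/6-311+G(d,p), 10.2 kcal/mol at ωB97X-D/def2-TZVP and 8.7 kcal/mol at ωB97M-V/def2-TZVP. Expressed as shifts, set against B3LYP-D3(BJ)/def2-SVP, B3LYP/6-31G(d)//B3LYP-D3(BJ)/def2-SVP raises the barrier, counted from the separated molecules, by 6.1 kcal/mol, both in electronic energy in the gas phase. Likewise, set against B3LYP-D3(BJ)/def2-SVP, ωB97X-D/def2-TZVP//B3LYP-D3(BJ)/def2-SVP raises the barrier, counted from the separated molecules, by 4.2 kcal/mol, both in electronic energy in the gas phase.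

A continuum medium is the remaining variable. For the polar medium, going from the gas phase to the SMD (solvation model based on density) continuum model of acetonitrile at B3LYP-D3(BJ)/def2-SVP, in electronic energy, raises the barrier, counted from the separated molecules, by 1.2 kcal/mol. For the other one, going from the gas phase to the SMD (solvation model based on density) continuum model of toluene at B3LYP-D3(BJ)/def2-SVP, in electronic energy, moves the barrier, counted from the separated molecules, by 0.8 kcal/mol, which counts as about the same.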